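A: On seeing `C([C@H](NC(c1ccc(cc1)-[c:2]1[n:8][n:11][c:1]([n:3][n:5]1)C)=O)CC(=O)O)(=O)NCCCC(C)C.CO[CH:9]=[CH2:6]>>N(CCCC(C)C)C(=O)[C@@H](CC(O)=O)NC(=O)c1ccc(cc1)[C@:2]12[N:8]=[N:11][C@:1](C)([C@@H:9](OC)[CH2:6]1)[N:3]=[N:5]2`, the forecaster reasoned that the electron-poor ring should be the four-atom partner through C1 and C2.

B: What is the step, as drawn?

A: In kind, the step is a cycloaddition of an alkene to a tetrazine, as far as the bicycle that still holds nitrogen.

B: Which bonds form?

A: C2-C6 and C1-C9 form. C2 carries the aryl group, C1 the methyl group and C9 the methoxy group, and C6 is the methylene end.

B: What did the forecaster have to go on?

A: The forecaster was given the structures, the bonds that change, the method and what was asked, and no number.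

B: Which end of the alkene did it pick as the nucleophile?

A: The forecaster reasoned that the methoxy group should push density into the alkene and put the largest share of the highest occupied orbital on C6. It reasoned that C6 should be the nucleophilic end.

B: And on the ring?

A: The forecaster mistakenly judged that C2 should be the more electrophilic carbon because the aryl group should be mildly withdrawing through its carbonyl, whereas such an acceptor favours the far carbon, C1, as the electrophilic end. In line with that mistaken ranking, the forecaster thought that C1 should be less electrophilic because its methyl group should donate. The forecaster expected C9 to be the more encumbered alkene carbon, with some cationic character stabilised by oxygen.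

B: What did that mean for the two lengths?

A: The forecaster concluded that C2-C6 should be the shorter bond at the saddle point, and that C1-C9 should be clearly longer.

B: And the height of the barrier?

A: The forecaster argued that the low-lying acceptor orbital of the ring should make it highly reactive. It reasoned that the donor on the alkene should bring the barrier down, while the methyl group and the conjugation of the aryl group with the ring should raise it slightly. It assumed that an energy without entropy or thermal terms should sit under a free-energy barrier.

B: What do the numbers rest on?

A: The source of both geometries and energies is a neural network potential, OrbMol v2. The potential imitates ωB97M-V with def2-TZVPD. Energies and geometries both include a correction from a small network taught on similar steps at the potential's target DFT level. Counting starts at the separated molecules, with gas-phase electronic energy. Bond orders (Wiberg) and charges were taken from GFN2-xTB.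

B: Then the new bonds at the transition state?

A: The optimised structure shows a C2-C6 separation of 2.00 Å in the transition structure. The guess of 2.10 Å for C2-C6 is 0.10 Å longer than the calculated value. The other new bond comes in with C1-C9 measuring 2.20 Å at the transition state. The forecast of 2.45 Å for C1-C9 is 0.25 Å longer than the calculated value.

B: And in the product?

A: The product structure has C2-C6 measuring 1.55 Å at the product end of the path and C1-C9 at 1.56 Å at the end of the path.

B: What do the bond orders say at the transition state?

A: The new bonds show a C2-C6 bond order of 0.41 at the transition state and a C1-C9 bond order of 0.26. Around C2 the ring has an N8-C2 bond order of 1.17 and a C2-N5 bond order of 1.18. Around C1 it has a C1-N11 bond order of 1.24 and a C1-N3 bond order of 1.24.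

B: The two nitrogen-nitrogen bonds?

A: Those stand at an N11-N8 bond order of 1.56 and an N5-N3 bond order of 1.55. The alkene carbons show a C6-C9 bond order of 1.43.

B: Where does the charge go between the partners?

A: The methyl vinyl ether has given up electron density at the saddle point, and the substrate has taken up electron density at the transition state.

B: What is the energy between the two sides?

A: The computation yields an energy change of -16.9 kcal/mol, between the separate, relaxed molecules of the two sides.

B: How high does the barrier lie?

A: This step has a 15.6 kcal/mol barrier. The blind guess of 10.0 kcal/mol for the barrier lies 5.6 kcal/mol under the calculated value. The barrier rests on one initial conformer.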